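Read from `O=C1CC[N+:2](=[CH2:5])[N-:4]1.COC[C:9]#[CH:1]>>COC[C:9]1=[CH:1][CH2:5][N:2]2CCC(=O)[N:4]21`, the bonds that have to be made are C5-C1 and N4-C9. The step drawn here, read from left to right, is a 1,3-dipolar cycloaddition of an azomethine imine to an alkyne. In `O=C1CC[N+:2](=[CH2:5])[N-:4]1`, a five-membered ring holds N2 and N4 as neighbours, with a carbonyl carbon bonded to N4 and two methylene carbons linking that carbonyl carbon to N2. Outside this ring, N2 carries a double bond to the methylene carbon C5, and N2 bears the formal positive charge, while N4 bears the formal negative charge. The partner `COC[C:9]#[CH:1]` is a terminal alkyne: C1 bears one hydrogen, and C9 bears the methoxymethyl group. C5-C1 joins the methylene end to the hydrogen-bearing alkyne carbon, and N4-C9 joins the negatively charged nitrogen to the substituted alkyne carbon. C5-N2 drops to a single bond, and C1-C9 drops to a double bond. In `COC[C:9]1=[CH:1][CH2:5][N:2]2CCC(=O)[N:4]21`, a new five-membered ring runs through N2, C5, C1, C9 and N4 and shares N2 and N4 with the original ring, and both nitrogens are formally neutral. Every barrier is taken from the separated molecules; the level is B3LYP-D3(BJ)/def2-SVP throughout, and the kind of energy is electronic; the structures are the gas-phase ones throughout, and a solvent model is laid on them in single-point calculations. This step's barrier stands at 7.9 kcal/mol in a conductor-like polarizable continuum model of acetonitrile and at 7.1 kcal/mol in the SMD (solvation model based on density) continuum model of acetonitrile; that makes a shift of -0.8 kcal/mol. With 207 steps of this class counted, a median shift of -0.7 kcal/mol is found, and a span of -1.3 kcal/mol to -0.3 kcal/mol for eight of ten; this step belongs to those counted and lies within that span. Turning to a further step of this class, take 0.7 kcal/mol off its barrier in the conductor-like model of acetonitrile to estimate the one in the SMD model of acetonitrile, plus or minus 0.6 kcal/mol (so far does the span reach from its median); such a margin leaves each model's own error aside; more than half of the median shift is margin here (0.6 kcal/mol of 0.7 kcal/mol): the direction carries to a further step, the size much less so. For the step at hand, 7.9 kcal/mol less 0.7 kcal/mol gives 7.2 kcal/mol; computed in the SMD model of acetonitrile, the barrier is 7.1 kcal/mol, so that 0.1 kcal/mol lies between the two, inside the margin; had nothing been taken off, 0.8 kcal/mol would lie between the two.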